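`C=C/[C:2](CC)=[CH:4]\[CH:9]=[CH:3]/[CH3:8]>>C=C[C@@H:2](CC)/[CH:4]=[CH:9]\[CH:3]=[CH2:8]`

`C=C/[C:2](C(F)(F)F)=[CH:4]\[CH:9]=[CH:3]/[CH3:8]>>C=C[C@@H:2](C(F)(F)F)/[CH:4]=[CH:9]\[CH:3]=[CH2:8]`

Each of the two reactions drawn here, read from left to right, is a [1,5]-sigmatropic hydrogen shift.

Same in both reactions: a chain of seven carbons with three conjugated carbon-carbon double bonds, ending in the methyl carbon C8, which carries H8 among its three hydrogens. Reading along the chain of the ethyl member and of the trifluoromethyl member alike, a vinyl group sits on C2, C2 is double-bonded to C4, C4 is single-bonded to C9, C9 is double-bonded to C3, and C3 is single-bonded to C8.

The bond changes are shared too. H8-C8 breaks and H8-C2 forms, which passes H8 from C8 to C2. C8-C3 rises to a double bond, and so does C9-C4. C3-C9 drops to a single bond, and so does C4-C2.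

The one thing that differs is the other group on C2: ethyl in the ethyl member, trifluoromethyl in the trifluoromethyl member. It sits directly on a reacting atom, the carbon where the new bond to H8 forms.

In each product, C2 is a saturated stereocentre bearing the former H8, the vinyl group, the varied group and a diene chain running through C4, C9 and C3 to a methylene end at C8.

Gaps of 1.0 kcal/mol or less are left uncalled; either member's barrier starts from the reactant at its lowest located minimum; all barriers here come from one level, B3LYP-D3(BJ)/def2-SVP, in the gas phase; each structure is optimised at B3LYP-D3(BJ)/def2-SVP, and the harmonic frequencies are computed on it at the same level; the zero-point-corrected energy is the electronic energy plus the zero-point energy of the harmonic vibrations.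

For the ethyl member the barrier in electronic energy is 41.9 kcal/mol, for the trifluoromethyl member it is 39.9 kcal/mol, a gap of 2.0 kcal/mol with the trifluoromethyl member as the lower.

The ethyl member comes to a barrier of 38.5 kcal/mol in the zero-point-corrected energy, the trifluoromethyl member to one of 36.7 kcal/mol; between the two lies a gap of 1.8 kcal/mol, the trifluoromethyl member being the lower.

The barriers move by -3.4 kcal/mol for the ethyl member and by -3.2 kcal/mol for the trifluoromethyl member between electronic energy and the zero-point-corrected energy; taken as the trifluoromethyl member's barrier less the ethyl member's, the gap is -2.0 kcal/mol in electronic energy and -1.8 kcal/mol in the zero-point-corrected energy, a move of 0.2 kcal/mol.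

For the 146 pairs counted in this class, which 105 reactions make up, by size, the median move is 3.0 kcal/mol for a barrier and 0.1 kcal/mol for a gap, and eight gaps of ten move by 0.2 kcal/mol or less; the order that is called in electronic energy, in 58 pairs, stands in the zero-point-corrected energy in 56, is turned round in none and is too close to call in 2; this pair is among those counted.

Should a further pair of this class come up, carry the gap over from electronic energy to the zero-point-corrected energy unchanged and allow 0.2 kcal/mol, which covers eight cases of ten; the barriers themselves move at least twice as far: 3.0 kcal/mol in the median against 0.1 kcal/mol; what is counted is how the change of the kind of energy carries through a pair, not the error of the harmonic treatment.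

For this pair the gap's move is 0.2 kcal/mol: within the 0.2 kcal/mol of eight in ten; and the order stands: the lower barrier is the trifluoromethyl member's in electronic energy and in the zero-point-corrected energy.

How often such an estimate holds was counted on some computed cases of the class; for further cases it may hold less often.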